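In `CC(C)C[C@H:1]([CH3:4])[O:8][CH:5]=[O:9]>>CC(C)C[CH:1]=[CH2:4].[O:8]=[CH:5][OH:9]` the bonds that have to be made and broken are these: H4-O9 forms, H4-C4 breaks and C1-O8 breaks.

As drawn, from left to right, this step is an ester pyrolysis (syn elimination of an acid from a carboxylic or carbonic ester).

What are the molecules? The one on the left, `CC(C)C[C@H](C)OC=O`, is a formate ester of a secondary alcohol. On the right stand the alkene `C=CCC(C)C` and formic acid `O=CO`. One molecule goes in, two come out, and no atom in any of the three carries a formal charge.

What sits on the reacting atoms? C1 is the stereocentre of the ester as drawn. It bears one hydrogen, the ester oxygen O8, the methyl carbon C4 and an isobutyl group. C4 bears three hydrogens, and H4 is one of them. C5 is the formyl carbon: it bears one hydrogen, a single bond to O8 and a double bond to O9. The methylene carbon of the isobutyl group also stands on C1 and carries hydrogens of its own, but as drawn none of its bonds changes. The branch point of that group lies two bonds away from C1.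

Where does the hydrogen go? H4 leaves C4 and ends on O9, the oxygen that is double-bonded to C5 in the ester. There it is the hydroxy hydrogen of formic acid.

What becomes of the remaining bonds? On the carbon side, C4-C1 rises to a double bond. C4 is then the methylene end of the alkene, and C1 carries one hydrogen and the isobutyl group, so C1 is no longer a stereocentre. On the oxygen side, O8-C5 rises to a double bond and C5-O9 drops to a single bond. The two oxygens trade roles: O8, the ester oxygen of the reactant, is the carbonyl oxygen of the acid, and O9 is its hydroxy oxygen. C5 keeps its hydrogen throughout.

How are the reacting atoms connected at the saddle point? They form a ring of six atoms, running H4, C4, C1, O8, C5, O9 and back to H4.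

Counted from the minimum at the reactant end of the path, the energies are electronic, at B3LYP-D3(BJ)/def2-SVP in the gas phase; how far a bond has come is measured by the share made of its change in Wiberg bond order from end to end of the path. 43.7 kcal/mol is the barrier, +13.4 kcal/mol the reaction energy. The saddle point has H4-O9 at 1.33 Å (bond order 0.34), H4-C4 at 1.30 Å (bond order 0.49) and C1-O8 at 2.09 Å (bond order 0.30).

The 208 steps of its class, computed alike, have a median of 53% for how far the three forming and breaking bonds have come at the saddle point, and eight of ten lie between 50% and 55%; here it is 54% on the mean: this step lies at the upper edge of that span, within a point of its end. These steps split at their median reaction energy, +8.8 kcal/mol: the less uphill half has its saddle points at a median of 52%, the other half at 53%: within a point of each other: in this class the two halves do not part; this step is of the more uphill half. Beside two other classes computed alike, from the most downhill on, each with its median reaction energy and the median of how far the bonds have come at its saddle points: an oxidation of a sulfide or thiophene at sulfur by a peracid, 78 steps: -41.9 kcal/mol, 26%; a hetero-Diels-Alder reaction of a diene with a heterodienophile, 617 steps: -15.4 kcal/mol, 43%; this step's class, 208 steps: +8.8 kcal/mol, 53%. On a next step of this step's class allow for 3 points to either side of the class's median: eight of ten or more of its steps lie within that. At the more reliable ωB97M-V/def2-TZVP the median reaction energy for the oxidation of a sulfide or thiophene at sulfur by a peracid would be about -52 kcal/mol in place of -41.9 kcal/mol.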